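A: Only the structures were in view, along with the bonds that change, the level and the medium. Every number of the calculation stayed hidden from the forecaster. Here is the step as drawn: `COC(=O)C[CH:9](CC(=O)OC)[S:4][S@@:8](C)=[O:3]>>COC(=O)C[C:9](CC(=O)OC)=[S:4].C[S:8][OH:3]`.

B: Read it off for me. What is bonded to what?

A: C9 carries H9, S4 and two methylene arms that end in ester groups. S4 is bonded to S8, which carries a methyl group and O3. As drawn, H9-O3 forms, while H9-C9 and S4-S8 break. C9-S4 rises to a double bond and S8-O3 drops to a single bond.

B: The step drawn here, read from left to right, is a syn elimination of a thiosulfinate over five centres, giving a thiocarbonyl compound and a sulfenic acid.

A: The reacting atoms H9, C9, S4, S8 and O3 form a ring of five atoms at the transition state.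

B: How did the forecaster reach a barrier from that alone?

A: It reasoned that a weak, long sulfur-sulfur bond would stretch readily. The forecaster expected the sulfinyl oxygen to be a good hydrogen acceptor. Both features should ease the step. The forecaster argued that a weak carbon-sulfur double bond would give the products only a weak pull. It expected the two ester arms to be spectators. It expected the five-membered ring to force a bent hydrogen transfer. The forecaster judged the barrier from that balance.

B: And what picture of the transition state came from the same reasoning?

A: The forecaster pictured H9 between C9 and O3, with S4-S8 well stretched but unbroken. It concluded that the transition state would be central, with bond forming and bond breaking equally advanced.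

B: Now the calculation. On what footing do its energies stand?

A: What follows is electronic energy at ωB97M-V/def2-TZVP on geometries from B3LYP-D3(BJ)/def2-SVP in the gas phase wherever nothing else is named, with each barrier counted from the reactant at its lowest located minimum.

B: How high is the climb?

A: The calculation gives a barrier of 26.5 kcal/mol in electronic energy above the reactant at its lowest located minimum at ωB97M-V/def2-TZVP//B3LYP-D3(BJ)/def2-SVP in the gas phase. The blind forecast of 30.0 kcal/mol for the barrier in electronic energy above the reactant at its lowest located minimum at ωB97M-V/def2-TZVP//B3LYP-D3(BJ)/def2-SVP in the gas phase lies 3.5 kcal/mol over the calculated value.

B: And the end of the step, set against its start?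

A: Here the two sides differ by an 18.0 kcal/mol reaction energy in electronic energy between the separate, relaxed molecules of the two sides at ωB97M-V/def2-TZVP//B3LYP-D3(BJ)/def2-SVP in the gas phase.

B: Let us go to the geometry. Where does the hydrogen sit on its way across?

A: The path opens with H9-C9 at 1.10 Å at the reactant end of the path, and the transition state has H9-C9 at 1.41 Å at the transition state. On the oxygen side, the path closes with H9-O3 at 0.98 Å at the product end of the path, and the transition state has H9-O3 at 1.22 Å at the transition state. The forecast of 1.30 Å for H9-O3 is 0.08 Å longer than the calculated value and counts as a hit.

B: What of the sulfur-sulfur bond?

A: It opens with S4-S8 at 2.23 Å at the reactant end of the path, and the optimised transition state has S4-S8 at 2.54 Å at the transition state. The forecast of 2.65 Å for S4-S8 is 0.11 Å longer than the calculated value and counts as a hit.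

B: How far has each bond come at that point?

A: The bond orders are of Wiberg's kind, in the IAO basis and the charges are IAO charges, at B3LYP-D3(BJ)/def2-SVP. The saddle point has H9-O3 with a bond order of 0.46 at the transition state, H9-C9 with a bond order of 0.42 and S4-S8 with a bond order of 0.45. Around the ring it also has C9-S4 with a bond order of 1.32 and S8-O3 with a bond order of 1.11.

B: Do the charges on the sulfinyl pair move along the way?

A: The reactant end has 0.97 e on S8 at the reactant end of the path and -0.79 e on O3. The transition state has 0.72 e on S8 at the transition state and -0.63 e on O3.

B: Put the bond orders on a common scale, then.

A: H9-O3 stands at 57% of its change in bond order, H9-C9 stands at 53% of its change in bond order, and S4-S8 stands at 45% of its change in bond order. On average the three forming and breaking bonds stand at 52% of their change in bond order. Along the path H9-O3 and H9-C9 change together. The path has a single stage.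

B: And the look of the transition state?

A: The blind forecast that the transition state would be central holds: this is a central transition state.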